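The bonds that change are plain to read in `CC1(c2ccccc2)C[C:3](=[O+:1][O-:5])C1>>CC1(c2ccccc2)C[C:3]2(C1)[O:1][O:5]2`: C3-O5 forms, and C3-O1 drops to a single bond. On the left, O1 carries the formal plus charge and O5 the formal minus; the right side carries no formal charge. The right side also has a new three-membered ring of one carbon and two oxygens, spiro to the four-membered carbon ring. That four-membered ring, with its methyl and phenyl groups on one carbon, is drawn alike on both sides. As drawn, from left to right, this step is a closure of a carbonyl oxide to a dioxirane.

Anyone planning around this step wants the height of the climb, and such a figure always belongs to a level. The structures were found at B3LYP-D3(BJ)/def2-SVP: the saddle point and the minima on both sides were optimised there, and every other level here is a single point on those structures. How high is the barrier at the geometry's own level? What do the two single-point levels give for this saddle point? And how far does each of those figures stand from the geometry's own?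

What follows is electronic energy at B3LYP-D3(BJ)/def2-SVP in the gas phase, with each barrier counted from the reactant at its lowest located minimum, wherever nothing else is named. For the level of the geometry, the calculation has a barrier of 19.4 kcal/mol at B3LYP-D3(BJ)/def2-SVP in the gas phase, in electronic energy, above the reactant at its lowest located minimum. A single point with the same basis set gives a barrier of 19.9 kcal/mol at ωB97X-D/def2-SVP//B3LYP-D3(BJ)/def2-SVP in the gas phase, in electronic energy, above the reactant at its lowest located minimum. The remaining single point gives a barrier of 19.2 kcal/mol at ωB97X-D/6-311+G(d,p)//B3LYP-D3(BJ)/def2-SVP in the gas phase, in electronic energy, above the reactant at its lowest located minimum.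

Now the other end of the step, the spiro product set against the starting material. The level of the geometry has a -21.9 kcal/mol reaction energy at B3LYP-D3(BJ)/def2-SVP in the gas phase, in electronic energy, between the reactant and the product, each at its lowest located minimum. The single point with the same basis set comes to a -26.0 kcal/mol reaction energy at ωB97X-D/def2-SVP//B3LYP-D3(BJ)/def2-SVP in the gas phase, in electronic energy, between the reactant and the product, each at its lowest located minimum. The remaining single point comes to a -22.7 kcal/mol reaction energy at ωB97X-D/6-311+G(d,p)//B3LYP-D3(BJ)/def2-SVP in the gas phase, in electronic energy, between the reactant and the product, each at its lowest located minimum.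

That leaves the distance between levels for the barrier, taken in the same order. Start with the level that shares its basis set with the geometry's own. Going from B3LYP-D3(BJ)/def2-SVP to ωB97X-D/def2-SVP//B3LYP-D3(BJ)/def2-SVP, in electronic energy in the gas phase, moves the barrier, counted from the reactant at its lowest located minimum, by 0.5 kcal/mol: the two values count as about the same. Then comes the level with the other basis set. Going from B3LYP-D3(BJ)/def2-SVP to ωB97X-D/6-311+G(d,p)//B3LYP-D3(BJ)/def2-SVP, in electronic energy in the gas phase, moves the barrier, counted from the reactant at its lowest located minimum, by 0.2 kcal/mol: the two values count as about the same.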